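Notes to self on the oxime hydrogen shift, `O[C@@H]1CC/C1=[N:6]/[OH:3]>>O[C@@H]1CC[C+]1[NH:6][O-:3]`.

On seeing the structures, the forecaster thought of a hydrogen shift within one molecule and nothing besides. What can be read off the drawing: in the reactant `O[C@@H]1CC/C1=[N:6]/[OH:3]` H3 sits on O3, and O3 is bonded to N6. In the product `O[C@@H]1CC[C+]1[NH:6][O-:3]` the former H3 sits on N6, O3 carries a formal negative charge and the neighbouring ring carbon a formal positive one. O3-H3 breaks and N6-H3 forms. Apart from that carbon's charge and its bond to N6, the four-membered carbon ring and its hydroxyl group are drawn alike on both sides. The three reacting atoms O3, N6 and H3 make a ring of three atoms at the transition state.

Now the forecaster's reasoning, kept short. The forecaster reasoned that a hydrogen moving between two directly bonded atoms would have to bridge them in a tight triangle. It reasoned that both bonds to H3 would be stretched and bent away from their usual directions there. The forecaster argued that the lone pair on nitrogen would point poorly toward the hydrogen, so it expected a costly shift. The forecaster judged the carbon ring and its hydroxyl group to be spectators, and it thought that they would do nothing much for the barrier. The forecaster assumed that the charge-separated product would lie above the neutral reactant. It concluded that the transition state should therefore sit on the product side of the middle, and it pictured the hydrogen somewhat closer to nitrogen than to oxygen.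

The saddle point and the energies at ωB97X-D3/def2-TZVP are those of the data set of Grambow, Pattanaik and Green: electronic energies in the gas phase, each side as the set optimised it. The set checked that the motion of the imaginary mode fits the bonds that change and reports no path followed down from the saddle point. Bond orders (Wiberg, IAO basis) and IAO charges are ours, at B3LYP-D3(BJ)/def2-SVP on the set's geometries, as is any energy named at that level.

Geometry comes next. In the reactant the calculation gives an O3-H3 distance of 0.96 Å in the reactant. The saddle point shows lengths of 1.12 Å for N6-H3 and 1.29 Å for O3-H3 at the transition state. In the product the calculation gives an N6-H3 distance of 1.02 Å in the product.

For bond orders, the calculation gives N6-H3 with a bond order of 0.54 at the transition state and O3-H3 with a bond order of 0.28. On how far each has come: N6-H3 stands at 64% of its change in bond order, and O3-H3 stands at 72% of its change in bond order. For the pair: on average the two forming and breaking bonds stand at 68% of their change in bond order. The calculation also gives a synchronicity of 0.94 at the transition state.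

Charges, worth keeping for O3. The calculation puts a charge of -0.44 e on O3 in the reactant and a charge of -0.56 e on O3 at the transition state. For the moving hydrogen it gives a charge of 0.37 e on H3 in the reactant and a charge of 0.39 e on H3 at the transition state.

Then the energies, one at a time. The calculation gives a barrier of 56.2 kcal/mol above the reactant. Between the two sides it gives a reaction energy that comes to 10.5 kcal/mol. For the way back it gives a 45.7 kcal/mol reverse barrier above the product.

Verdicts, item by item. On the forming bond: the blind forecast of 1.20 Å for N6-H3 at the transition state was 0.08 Å too long, which counts as a hit. On the breaking bond: the forecast of 1.30 Å for O3-H3 was 0.01 Å too long, which counts as a hit. On the position of the saddle point: the blind forecast that the transition state would be late holds: the saddle point is late. On the barrier: the blind forecast of 55.0 kcal/mol for the barrier was 1.2 kcal/mol too low, which counts as a hit.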